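Let us put on the board only what the forecaster could see: the drawn structures, the list of bonds that change, the method and the medium. No length, no bond order and no energy from the calculation was available to it.

Here is the reaction, `C[CH2:3][CH:6](O)/[C:9](N)=[N:5]\[CH3:4]>>N/[C:9]([N:5]=[CH2:4])=[CH:6]/O.C[CH3:3]`. The reactant is `C[CH2:3][CH:6](O)/[C:9](N)=[N:5]\[CH3:4]`. C6 carries the hydroxyl group and is bonded both to C3, the methylene carbon of the ethyl group, and to C9. C9 carries the amino group and is drawn with a double bond to N5. N5 carries the methyl carbon C4, and H4 is one of the hydrogens on C4. On the product side we have two molecules, `N/[C:9]([N:5]=[CH2:4])=[CH:6]/O` and `C[CH3:3]`. Reading the two pictures side by side: C4-H4 breaks, C3-H4 forms, C6-C3 breaks. In the drawing C4-N5 rises to a double bond, C9-N5 drops to a single bond, and C6-C9 rises to a double bond. The reacting atoms H4, C4, N5, C9, C6 and C3 make a ring of six at the saddle point.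

Now the forecast. The forecaster reasoned that the hydrogen comes off a methyl carbon and not off a heteroatom, so that the bond to be broken should be strong and poorly polarised. It thought that the accepting carbon would get no electronic help, and it thought that the carbon-carbon bond to be cleaved should be an ordinary saturated one. The forecaster argued that the hydroxyl and amino groups would help the emerging double bond somewhat. The forecaster concluded that three sigma bonds reorganising in a neutral ring would demand a costly and fairly synchronous distortion, and it guessed its barrier from that. For the geometry, the forecaster pictured the hydrogen roughly between its two carbons, with the new bond to C3 expected to be stretched. It expected the carbon-carbon bond to be considerably elongated. The forecaster assumed bond changes of roughly even extent and a reaction costing little in energy, and it guessed a central transition state from that.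

Then we turn to the calculation, geometry first. The saddle point shows C3-H4 at 1.52 Å and C4-H4 at 1.26 Å and C6-C3 at 2.60 Å at the transition state. On the two bonds to the hydrogen: C3-H4 at the transition state, 1.52 Å, is longer than C4-H4, 1.26 Å.

Before we write any bond order on the board, a word on terms: by bond order is meant the Wiberg bond order in the IAO basis, by charge the IAO charge, at B3LYP-D3(BJ)/def2-SVP on the data set's geometries. For the hydrogen the calculation gives a bond order of 0.35 for C3-H4 at the transition state and a bond order of 0.60 for C4-H4. For the carbon-carbon bond it gives a bond order of 0.33 for C6-C3. On how far each has come: C3-H4 has made 36% of its change in bond order, and C4-H4 has made 37% of its change in bond order. Beside these, C6-C3 has made 65% of its change in bond order. On the two breaking bonds: C6-C3 is further along than C4-H4 at the transition state. The bond changes are thus less even and less synchronous than the forecaster expected. For the average, the three forming and breaking bonds have made 46% of their change in bond order on average at the transition state. The three bonds of the relay are there too, and the calculation gives a bond order of 1.24 for C4-N5, a bond order of 1.47 for C9-N5 and a bond order of 1.27 for C6-C9. For the charges on the two carbons that part, it gives -0.31 e on C3 and 0.00 e on C6.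

How high does all this sit? Our convention: energies are given in electronic energy at B3LYP-D3/TZVP in the gas phase, unless something else is named, and a barrier is counted from the reactant as the data set optimised it on its own. Bond orders and charges are ours, at B3LYP-D3(BJ)/def2-SVP on the geometries of the RGD1 data set; the energies are that set's own, at B3LYP-D3/TZVP; the set assigned the saddle point to this reaction with a trained classifier, and it reports no path followed from it at a DFT level. The calculation gives an 84.8 kcal/mol barrier in electronic energy at B3LYP-D3/TZVP in the gas phase (above the reactant as the data set optimised it on its own). Between the two sides it gives a reaction energy in electronic energy at B3LYP-D3/TZVP in the gas phase (between the molecules of the two sides, each as the data set optimised it on its own) that comes to 31.5 kcal/mol. At this level, the calculation thus has the reaction costing more energy than was assumed in the forecast. For the way back it gives a reverse barrier in electronic energy at B3LYP-D3/TZVP in the gas phase (above the separate products, each as the data set optimised it on its own) that comes to 53.3 kcal/mol.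

Now we go down the board item by item. On the new bond to hydrogen: the blind forecast of 1.45 Å for C3-H4 at the transition state came out 0.07 Å too short, which counts as a hit. On the carbon-carbon bond: the forecast of 2.10 Å for C6-C3 came out 0.50 Å too short. On the character of the saddle point: the blind forecast that the transition state would be central holds: the transition state is central. On the height: the blind forecast of 60.0 kcal/mol for the barrier in electronic energy at B3LYP-D3/TZVP in the gas phase (above the reactant as the data set optimised it on its own) came out 24.8 kcal/mol too low.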